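Look first at what sits around the reacting carbons in `C(N(C(CC)=O)c1c(OC)c(cc(CNc2n(-c3ccccc3)nc(c2C#N)C)[c:7]1)Cl)[CH:8]=[CH2:4]>>Clc1cc([c:7]2c(c1OC)N(C(=O)CC)C[C@H:8]2[CH2:4])CNc1c(C#N)c(nn1-c1ccccc1)C`. C7 is the open carbon of the aryl ring, flanked by the ring carbon that bears the amide nitrogen and the ring carbon that bears the aminomethyl side chain. C8 is the inner alkene carbon of the allyl group on that same nitrogen, and C4 is its terminal methylene. What happens here is a closure of a five-membered ring by an aryl radical onto an allyl group. One bond forms, C8-C7, and C4-C8 becomes single. In the product C4 is outside the new ring and carries the radical.

The forecaster reasoned that an aryl radical should add readily to a terminal alkene. The forecaster argued that closing this ring would force a non-ideal angle of attack, and it expected a further free-energy cost for freezing the rotors of the allyl arm. The forecaster reasoned that a localized aryl radical turning into a less reactive alkyl radical should give an early transition state, so the forming C8-C7 bond should stay long.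

Now the transition state. The optimised structure shows C8-C7 at 2.30 Å at the transition state, with C4-C8 at 1.35 Å in the transition structure. The forecast of 2.31 Å for C8-C7 ended up 0.01 Å too long. The two outer structures give C4-C8 at 1.33 Å at the path's start and C4-C8 at 1.48 Å at the path's product end. The new ring bond appears as C8-C7 at 1.53 Å at the path's product end.

To put a height on the step, values are gas-phase free energy (low modes treated after Grimme, 1 atm and 298 K), measured from the path's first minimum. OrbMol v2 (a neural network potential) provided both geometries and energies. The computation shows a barrier that comes to 2.4 kcal/mol. The blind guess of 6.5 kcal/mol for the barrier turned out 4.1 kcal/mol too high. The step comes with a reaction energy that comes to -32.3 kcal/mol from start to end of the path. The barrier comes from a single initial conformer. The potential imitates ωB97M-V/def2-TZVPD.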